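Student: I have drawn the two molecules and the ring they make, but how do I think through what happens in between?

Which of the two new bonds does the saddle point hold at what distance, and how high does the system have to climb to get there? Let us start from the drawings. Partner A is `[CH:6]#[N+:7][NH-:3]`, which bears N3, C6 and N7, and partner B is `C/[CH:2]=[CH:8]/C(=O)OCC`, which bears C2 and C8. The whole change is `[CH:6]#[N+:7][NH-:3].CCOC(=O)/[CH:8]=[CH:2]/C>>CCOC(=O)[C@@H:8]1[NH:3][N:7]=[CH:6][C@H:2]1C`. In partner A the three atoms C6, N7 and N3 stand in a row, with a formal positive charge on N7 and a formal negative charge on N3. In partner B the atom C8 carries the ester group and C2 carries a methyl group.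

The product is a ring of five atoms, so each end of the three-atom chain has to find one alkene carbon. C6-C2 forms, and N3-C8 forms. As drawn, C6-N7 goes from triple to double, and C2-C8 drops to a single bond. No bond breaks outright.

That leaves open questions. How close have the ends come at the top of the climb? Do the two bonds change in the same stretch of the path? Which partner hands electrons to the other?

For the distances, the optimised saddle point, where the reacting atoms form a ring of five atoms and the ester carbonyl group is s-cis to the reacting double bond beside it, has 2.22 Å for C6-C2 and 2.51 Å for N3-C8 at the transition state. For a yardstick, the finished ring shows C6-C2 measuring 1.52 Å at the product end of the path and N3-C8 measuring 1.46 Å.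

To speak of how much bonding is there, we need a convention: by bond order is meant the Wiberg bond order in the IAO basis, by charge the IAO charge. With it, C6-C2 has covered 30% of the way to its product bond order at the transition state, and N3-C8 has covered 18% of the way to its product bond order. On where this point lies between the two sides, the transition state is early. As for the sequence, along the path C6-C2 changes before N3-C8, and the path has a single stage.

Now the direction of electron flow. In the calculation, partner A has given up 0.10 e of charge at the transition state. The frontier orbitals can be asked the same thing: the gap from the HOMO of partner B to the LUMO of partner A at B3LYP-D3(BJ)/def2-SVP, 6.7 eV, is larger than the gap from the HOMO of partner A to the LUMO of partner B at B3LYP-D3(BJ)/def2-SVP, 5.4 eV.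

Only now do we need energies, and their convention is this: the level is B3LYP-D3(BJ)/def2-SVP in the gas phase and the energies are given in electronic energy, unless something else is named; a barrier is counted from the separated molecules. What does it cost to bend each partner into its shape at the saddle point? Here the electronic distortion energy of partner B at B3LYP-D3(BJ)/def2-SVP in the gas phase, 5.0 kcal/mol, is smaller than that of partner A, 10.0 kcal/mol. Against that cost the computation sets an electronic interaction energy of -12.6 kcal/mol between the two distorted partners at the transition state at B3LYP-D3(BJ)/def2-SVP in the gas phase.

How high is the climb, then? The computed answer depends on the method: keeping the structures of the saddle point and of the minima on both sides as B3LYP-D3(BJ)/def2-SVP gave them, the barrier in electronic energy above the separated molecules in the gas phase is 2.3 kcal/mol at B3LYP-D3(BJ)/def2-SVP, 8.1 kcal/mol at B3LYP/6-31G(d), 3.6 kcal/mol at PBE0-D3(BJ)/def2-TZVP and 5.9 kcal/mol at ωB97M-V/def2-TZVP. Where does the step end? The ring closure comes out with a reaction energy of -59.5 kcal/mol in electronic energy between the separate, relaxed molecules of the two sides at B3LYP-D3(BJ)/def2-SVP in the gas phase.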